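Which bonds change in the step `[BH3-:9][NH3+:1].C[C:3](C)=[N:2]c1cccc(C#N)c1>>[BH2:9][NH2:1].C[CH:3](C)[NH:2]c1cccc(C#N)c1`, and what stands at each of its reacting atoms?

The step drawn here, read from left to right, is a transfer of two hydrogens from an amine borane to an imine.

In the imine, C3 carries two methyl groups and is double-bonded to N2, and N2 carries a benzene ring with a cyano group in the meta position. Neither C3 nor N2 bears a hydrogen. In the amine borane, B9 and N1 are joined by a single bond. B9 carries three hydrogens, H9 among them, and a formal negative charge; N1 carries three hydrogens, H1 among them, and a formal positive charge. H9 passes from B9 to C3: B9-H9 breaks and H9-C3 forms. H1 passes from N1 to N2: H1-N1 breaks and H1-N2 forms. C3-N2 drops to a single bond. In the products, C3 has four single bonds, N2 bears the former H1, and B9 and N1 each bear two hydrogens, both atoms drawn without a formal charge.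

The zero of every barrier is the separated molecules; barriers are told in electronic energy, at B3LYP-D3(BJ)/def2-SVP; no structure was relaxed in a solvent model: each such model acts on the gas-phase geometries as they are. This step's barrier stands at 5.6 kcal/mol in the gas phase and at 11.6 kcal/mol in a conductor-like polarizable continuum model of toluene; that makes a shift of +6.0 kcal/mol. Looking at all 117 counted steps of this class, the shift of the barrier has +5.2 kcal/mol as its median and +3.7 kcal/mol to +6.1 kcal/mol as the span of eight in ten; this step, itself counted, lies within that span. As for a further step of this class, the barrier in the gas phase plus 5.2 kcal/mol serves as the estimate of the one in the conductor-like model of toluene; the margin that goes with the estimate is 1.5 kcal/mol, the farthest that the span runs from its median; such a margin leaves the continuum model's own error aside. On the present step 5.6 kcal/mol plus 5.2 kcal/mol comes out at 10.8 kcal/mol; the barrier computed in the conductor-like model of toluene is 11.6 kcal/mol, so that 0.8 kcal/mol lies between the two, inside the margin; with nothing added the gap would be 6.0 kcal/mol. B3LYP-D3(BJ)/def2-SVP puts this step's gas-phase barrier too low: on the same geometries ωB97M-V/def2-TZVP gives 12.7 kcal/mol.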